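Which bonds have to be made and broken in `O=c1o[cH:7][cH:5][cH:6][c:1]1C(F)(F)F.[CH:4]#[CH:9]>>O=C1O[C@H:7]2[CH:5]=[CH:6][C@:1]1(C(F)(F)F)[CH:4]=[CH:9]2`: C1-C4, C7-C9, or others?

The step drawn here, read from left to right, is a Diels-Alder reaction of a 2-pyrone with an alkyne.

Two bonds are new on the product side: C1-C4 and C7-C9. Nothing is drawn as broken, and every atom of the two molecules on the left stands in the one product on the right.

What are those two molecules? The pyrone is a ring of carbons closed by a single oxygen atom, with a carbonyl group beside that ring oxygen. Its partner, ethyne, consists of C4 and C9, with one hydrogen on each.

What sits at the reacting atoms of the ring? C1 carries the trifluoromethyl group and is bonded to the carbonyl carbon. C7 carries a hydrogen and is bonded to the ring oxygen.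

What does the product look like? It is a bicyclic lactone with C1 and C7 as bridgeheads. Three bridges link them: C6 and C5; C4 and C9; the carbonyl carbon and the ring oxygen.

Which of the remaining bonds change? C5-C6 rises to a double bond. C1-C6 drops to a single bond, and C5-C7 drops to a single bond. C4-C9, a triple bond in ethyne, is a double bond in the product.

Reaction energies are differences between the separate, relaxed molecules of the two sides; both levels are run on one set of geometries, from B3LYP-D3(BJ)/def2-SVP; the comparison is of electronic energies in the gas phase.

This step's reaction energy is -38.8 kcal/mol at B3LYP-D3(BJ)/def2-SVP and -40.6 kcal/mol at ωB97M-V/def2-TZVP; the shift is -1.8 kcal/mol.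

Within the class, over 389 counted steps, the shift has a median of -2.1 kcal/mol, eight of ten from -3.2 kcal/mol to -1.2 kcal/mol; this step, one of those counted, lies inside that span.

Given a further step of the class, the estimate of the reaction energy at ωB97M-V/def2-TZVP is the value at B3LYP-D3(BJ)/def2-SVP less 2.1 kcal/mol, usually to within 1.1 kcal/mol, as far as that span reaches from the median; that margin is on the change of level alone.

For this step the rule yields -38.8 kcal/mol less 2.1 kcal/mol, that is -40.9 kcal/mol; the calculation at ωB97M-V/def2-TZVP has -40.6 kcal/mol; the difference, 0.3 kcal/mol, is inside the margin.

How often such an estimate holds was counted on some computed cases of the class; for further cases it may hold less often.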